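Read as drawn, the groups at the reacting atoms stand in the reaction `C[N+:3](=[CH2:9])[C-:1](C(=O)C(F)(F)F)[C:4](C(F)(F)F)=[O:6]>>C[N:3]1[CH2:9][O:6][C:4](C(F)(F)F)=[C:1]1C(=O)C(F)(F)F`. As drawn, from left to right, this step is a ring closure of an acyl azomethine ylide to a 4-oxazoline.

The reactant is an open chain with two formal charges, the plus on N3 and the minus on C1. A methyl group sits on N3, and C9 is a methylene end doubly bonded to N3. C1 bears two acyl groups, each with a trifluoromethyl group on its carbonyl carbon. In one of them the carbonyl carbon is C4 and the oxygen is O6; this is the acyl group that reacts. The other, a trifluoroacetyl group, takes part in none of the bond changes as drawn. The product is a neutral molecule with a five-membered ring that holds one nitrogen, one oxygen and three carbons. Reactant and product are isomers, with one molecule on each side. C9-O6 is the one new bond, and it closes the ring. No bond breaks outright. N3-C9 drops to a single bond. C4-O6 drops to a single bond. C1-C4 rises to a double bond. O6 is a carbonyl oxygen on the reactant side and a ring oxygen with two single bonds on the product side. The new double bond lies inside the ring, between the carbon that bears the trifluoroacetyl group and the carbon that bears a trifluoromethyl group. The formal charges on N3 and C1 are absent on the product side.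

Everything here is at B3LYP-D3(BJ)/def2-SVP in the gas phase, the geometries and harmonic frequencies too; in this class one molecule becomes another; both reaction energies are taken between the reactant and the product, each at its lowest located minimum, the reactant side's energy being taken off the product side's. In electronic energy the reaction energy is -6.0 kcal/mol, with zero-point energy -4.7 kcal/mol: this step's correction comes to +1.3 kcal/mol. Every vibration keeps some energy even at absolute zero, its zero-point energy, and the correction is the change of that energy; no molecule is gained or lost here, so the correction reflects stiffer or softer vibrations, not more or fewer of them. Leaving the class aside and counting all 17,607 computed steps in which one molecule becomes another, none larger than 26 non-hydrogen atoms, the correction has a median of 0.0 kcal/mol, and four in five lie between -0.9 kcal/mol and +1.9 kcal/mol; without a class to go by, the rule by the count of molecules gives the estimate: the electronic reaction energy itself, with a margin of 1.9 kcal/mol. In this one class 55 steps are counted: median correction +1.1 kcal/mol, four fifths of them between +0.9 kcal/mol and +1.3 kcal/mol; this step lies at the upper end of that range. The reaction energy with zero-point energy of a further step of this class is estimated as its electronic reaction energy plus 1.1 kcal/mol, the margin being 0.2 kcal/mol, that range's farthest reach from its median, which covers at least four in five of the counted steps; the two margins come from how far the corrections scatter; the error of the level itself is in neither. On this step the rule by the count of molecules adds nothing: -6.0 kcal/mol against -4.7 kcal/mol computed, 1.3 kcal/mol apart, inside the count's margin of 1.9 kcal/mol. By the class's median, -6.0 kcal/mol plus 1.1 kcal/mol, the estimate for this step is -4.9 kcal/mol: a gap of 0.2 kcal/mol to the computed -4.7 kcal/mol, inside the class's margin of 0.2 kcal/mol; of the two the class's rule lands nearer.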